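`[CH:8]#[N+:1][CH2-:5].FC(F)C[C:2]#[CH:6]>>FC(F)C[C:2]1=[CH:6][CH2:5][N:1]=[CH:8]1`

`[CH:8]#[N+:1][CH2-:5].COC(=O)CC[C:2]#[CH:6]>>COC(=O)CC[C:2]1=[CH:6][CH2:5][N:1]=[CH:8]1`

The two reactions drawn here belong to one class: read from left to right, each is a 1,3-dipolar cycloaddition of a nitrile ylide to an alkyne.

Same in both, the difluoromethyl member and the (methoxycarbonyl)methyl member: the ylide, a chain of three atoms. C8 bears one hydrogen and is triply bonded to N1, which carries the formal plus charge; C5 is a methylene end with the formal minus charge. Also the same: each alkyne is terminal, with C6 bearing the alkyne hydrogen and C2 as the inner alkyne carbon. Two bonds form, C8-C2 and C5-C6, and as drawn no bond breaks. C2-C6 is drawn triple in the alkyne and double in the product; N1-C8 likewise goes from triple to double.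

C2 carries a methylene in both alkynes, and the one change sits on that methylene. In the difluoromethyl member it bears a difluoromethyl group; in the (methoxycarbonyl)methyl member it bears a (methoxycarbonyl)methyl group, which ends in a methyl ester. The changed group is not on a reacting atom but on a neighbour of one: the methylene lies between it and C2.

Each product is a five-membered ring with one nitrogen, one carbon-carbon double bond and one carbon-nitrogen double bond. Going round the ring: C2, C6, C5, N1, C8. C2 keeps the side chain.

For either member a barrier is the height above the separated molecules; all barriers here are electronic energies in the gas phase; which barrier is the lower is said only for gaps over 1.0 kcal/mol; one set of geometries, from B3LYP-D3(BJ)/def2-SVP, serves both levels.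

At B3LYP-D3(BJ)/def2-SVP, the difluoromethyl member has a barrier of 6.1 kcal/mol and the (methoxycarbonyl)methyl member one of 6.3 kcal/mol; the gap, 0.2 kcal/mol, is too close to call.

At ωB97M-V/def2-TZVP the barrier is 8.1 kcal/mol for the difluoromethyl member and 9.2 kcal/mol for the (methoxycarbonyl)methyl member: the difluoromethyl member has the lower one, by 1.1 kcal/mol.

The barriers move by +2.0 kcal/mol for the difluoromethyl member and by +2.9 kcal/mol for the (methoxycarbonyl)methyl member between B3LYP-D3(BJ)/def2-SVP and ωB97M-V/def2-TZVP; with its sign, as the (methoxycarbonyl)methyl member's barrier less the difluoromethyl member's, the gap reads +0.2 kcal/mol and then +1.1 kcal/mol: a move of 0.9 kcal/mol.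

Across 136 counted pairs of 153 reactions in this class, by size, the median move is 2.8 kcal/mol for a barrier and 0.5 kcal/mol for a gap, and eight gaps of ten move by 0.7 kcal/mol or less; among the 99 pairs with a called gap at B3LYP-D3(BJ)/def2-SVP the order is the same at ωB97M-V/def2-TZVP for 71, the other way round for none and too close to call for 28; this pair is among those counted.

Turning to a further pair of the class, the gap at B3LYP-D3(BJ)/def2-SVP carries over to ωB97M-V/def2-TZVP as it is, within 0.7 kcal/mol in eight cases of ten; a barrier by itself moves by 2.8 kcal/mol in the median, at least twice as far as a gap (0.5 kcal/mol); how true either level is lies outside these numbers.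

This pair's own move of the gap, 0.9 kcal/mol, lies beyond the 0.7 kcal/mol of eight in ten; and an order that cannot be called at B3LYP-D3(BJ)/def2-SVP is called at ωB97M-V/def2-TZVP: the lower barrier is the difluoromethyl member's.

How often such an estimate holds was counted on some computed cases of the class; for further cases it may hold less often.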